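Start with the drawn structures. The cyano member begins as `N#C[CH:9]1[CH:2]=[CH:8][CH:4]=[CH:1]1` and the trifluoromethyl member as `FC(F)(F)[CH:9]1[CH:2]=[CH:8][CH:4]=[CH:1]1`. Each is a five-membered carbon ring with two double bonds and one saturated carbon. That saturated carbon is C9, and it carries both the varied group and the hydrogen H9. In the step H9-C9 breaks and H9-C1 forms, C1 being the ring neighbour of C9. The group that is changed therefore sits directly on an atom that gives up a bond. In the products, `N#C[C:9]1=[CH:2][CH:8]=[CH:4][CH2:1]1` and `FC(F)(F)[C:9]1=[CH:2][CH:8]=[CH:4][CH2:1]1`, C9 is an alkene carbon and the group hangs on the diene itself.

From the structures alone, the forecaster pictured a flattened ring at the saddle point with H9 bridging C9 and C1. The forecaster reasoned that the ring carbons would carry extra electron density there. It reasoned that the cyano group could take up some of that density through its pi system as C9 flattens, and that this help would already be partly present on the way up. The trifluoromethyl group was thought to pull only through the sigma frame, so the forecaster expected it to do little for the barrier. The cyano member was therefore expected to have the lower barrier, by a clear margin.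

A word on conventions: unless something else is named, an energy here is an electronic energy at ωB97M-V/def2-TZVP on geometries from B3LYP-D3(BJ)/def2-SVP in the gas phase, and a barrier is counted from the reactant at its lowest located minimum. On the order of the two, the blind forecast that the cyano member would have the lower barrier holds: the barrier in electronic energy above the reactant at its lowest located minimum at ωB97M-V/def2-TZVP//B3LYP-D3(BJ)/def2-SVP in the gas phase for the trifluoromethyl member, 28.0 kcal/mol, is higher than that for the cyano member, 24.7 kcal/mol. As for the size of the difference, the blind forecast of 3.0 kcal/mol for the gap by which the cyano member would lie below the other, both barriers taken in electronic energy above the reactant at its lowest located minimum at ωB97M-V/def2-TZVP//B3LYP-D3(BJ)/def2-SVP in the gas phase, came out 0.3 kcal/mol too small, which counts as a hit. Stated from one member to the other, the barrier in electronic energy above the reactant at its lowest located minimum at ωB97M-V/def2-TZVP//B3LYP-D3(BJ)/def2-SVP in the gas phase of the cyano member lies 3.3 kcal/mol below that of the trifluoromethyl member.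

Now the two saddle points. The group stands on C9. The bond to ask about is H9-C9, set against its partner H9-C1. In the optimised structures, H9-C1 at the transition state of the cyano member, 1.34 Å, is longer than H9-C9, 1.29 Å, while H9-C1 at the transition state of the trifluoromethyl member, 1.32 Å, and H9-C9, 1.32 Å, are about the same. For what comes next, by bond order is meant the Wiberg bond order in the IAO basis, at B3LYP-D3(BJ)/def2-SVP. The calculation finds that at the transition state of the trifluoromethyl member, H9-C9 and H9-C1 are about equally far along. Across the pair, the two members are about the same in the H9-C1 distance, the H9-C9 distance, the share of its change in bond order that H9-C1 has made and the share of its change in bond order that H9-C9 has made, all at the transition state, and the transition state is central in both members.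

Where does the step end? With the group now on the diene, the reaction energy in electronic energy between the separate, relaxed molecules of the two sides at ωB97M-V/def2-TZVP//B3LYP-D3(BJ)/def2-SVP in the gas phase for the cyano member, -6.1 kcal/mol, is lower than that for the trifluoromethyl member, -1.4 kcal/mol.

The geometries carry energies of their own, and there the barrier in electronic energy above the reactant at its lowest located minimum at B3LYP-D3(BJ)/def2-SVP in the gas phase for the cyano member, 22.7 kcal/mol, is lower than that for the trifluoromethyl member, 27.1 kcal/mol.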